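`CC[CH2:9][C@@H:1](C=O)[O:3][C:8](SC)=[S:6]>>CC/[CH:9]=[CH:1]/C=O.CS[C:8](=[O:3])[SH:6]`

`CS[C:8](=[S:6])[O:3][C@H:1](C=O)[CH2:9]C(F)(F)F>>CS[C:8]([SH:6])=[O:3].O=C/[CH:1]=[CH:9]/C(F)(F)F`

Taken from left to right as drawn, each of the two reactions is a Chugaev elimination.

In both the ethyl member and the trifluoromethyl member, the same named atoms carry the change. On the left-hand side of each stands one molecule: C1 bears an aldehyde group and O3, O3 is joined to C8, C8 carries a methylsulfanyl group and a double bond to S6, and C9, next to C1, bears H9. On the right-hand side of each stand two molecules. One is an unsaturated aldehyde with a double bond between C9 and C1; the other holds C8 with a double bond to O3, and the former H9 on S6. The right-hand side has the new H9-S6 bond, which the left-hand side lacks; the H9-C9 bond and the C1-O3 bond are gone. C9-C1 rises to a double bond, O3-C8 rises to a double bond, and C8-S6 drops to a single bond. The one changed group is the substituent on C9: an ethyl group in the ethyl member, a trifluoromethyl group in the trifluoromethyl member. On the left-hand side this group sits on C9, an atom whose bonds change, and on the right-hand side it sits on that same atom, now one end of the new double bond, with the aldehyde group on C1 at the other end.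

Reaction energies are ranked with their signs, the more negative being the lower, and not ranked at 1.0 kcal/mol or less apart; either member's reaction energy is a difference between the separate, relaxed molecules of the two sides: right-hand side less left-hand side; at neither level is a structure relaxed again: reactants and products stand as optimised at B3LYP-D3(BJ)/def2-SVP; gas phase and electronic energy are common to the four reaction energies.

The reaction energies at B3LYP-D3(BJ)/def2-SVP are 8.2 kcal/mol (the ethyl member) and 15.2 kcal/mol (the trifluoromethyl member); the ethyl member's reaction energy is the lower of the two, by 7.0 kcal/mol.

The ethyl member's reaction energy at B3LYP-D3(BJ)/def2-TZVP amounts to 2.1 kcal/mol, the trifluoromethyl member's to 7.4 kcal/mol: a difference of 5.3 kcal/mol, and the ethyl member lies lower.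

The difference, the trifluoromethyl member's reaction energy less the ethyl member's, is what a formal exchange would cost or give: the trifluoromethyl member's reaction forwards together with the ethyl member's backwards.

The ethyl member's reaction energy shifts by -6.1 kcal/mol between B3LYP-D3(BJ)/def2-SVP and B3LYP-D3(BJ)/def2-TZVP; the trifluoromethyl member's shifts by -7.8 kcal/mol: the difference goes from +7.0 kcal/mol to +5.3 kcal/mol, a change of 1.7 kcal/mol.

From 141 reactions of this class 124 pairs were formed and counted: signs aside, the median is 5.9 kcal/mol for a reaction energy's shift and 0.5 kcal/mol for a difference's change, and 1.1 kcal/mol bounds the change in eight pairs out of ten; a lower member is named at B3LYP-D3(BJ)/def2-SVP in 96 pairs; at B3LYP-D3(BJ)/def2-TZVP that member stays lower in 89, gives way in none, and the call is too close in 7; this pair is one of the pairs counted for the class.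

In the case of one more pair from this class, estimate the difference at B3LYP-D3(BJ)/def2-TZVP by the one at B3LYP-D3(BJ)/def2-SVP; eight times out of ten the two lie within 1.1 kcal/mol; the ranking is kept in 89 of 96 ranked pairs; one reaction energy alone shifts by 5.9 kcal/mol in the median, at least double the 0.5 kcal/mol of a difference; the counts compare one setting with the other and give no verdict on either level.

This pair: a change of 1.7 kcal/mol in the difference, outside the 1.1 kcal/mol that covers eight pairs in ten; the ethyl member stays the lower member, at B3LYP-D3(BJ)/def2-SVP and at B3LYP-D3(BJ)/def2-TZVP.

How often such an estimate holds was counted on some computed cases of the class; for further cases it may hold less often.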